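`O=[N+]([O-])c1ccc([C:2]#[N+:9][O-:8])cc1.CS[CH:6]=[CH2:5]`

Two bonds have to be made: C2-C6 forms and O8-C5 forms. No bond of either starting molecule is lost altogether. In `O=[N+]([O-])c1ccc([C:2]#[N+:9][O-:8])cc1` the carbon C2 carries the nitrophenyl ring and is drawn with a triple bond to N9, which bears a positive formal charge next to the negatively charged O8. In `CS[CH:6]=[CH2:5]` the carbon C6 carries the methylthio group and C5 is the methylene end.

What becomes of the multiple bonds? C2-N9 drops to a double bond, and C6-C5 drops to a single bond. The outcome is `CS[C@@H:6]1[C:2](c2ccc([N+](=O)[O-])cc2)=[N:9][O:8][CH2:5]1`, a ring of five members as drawn, in which the methylthio carbon is joined to the carbon that holds the nitrophenyl group, while the methylene end is joined to oxygen.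

What does the saddle point look like? There the reacting atoms C2, N9, O8, C5 and C6 form a ring of five atoms. This structure and the minima on both sides of it were optimised at B3LYP-D3(BJ)/def2-SVP in the gas phase; each further level is a single point on those structures.

How high is the barrier, and how does the number differ when another level evaluates the same structures? A convention is needed before any answer: energies are given in electronic energy at B3LYP-D3(BJ)/def2-SVP in the gas phase, unless something else is named, and a barrier is counted from the separated molecules.

What does the same level without its D3(BJ) term do to the barrier? In the calculation, set against B3LYP-D3(BJ)/def2-SVP, B3LYP/def2-SVP//B3LYP-D3(BJ)/def2-SVP raises the barrier, counted from the separated molecules, by 8.8 kcal/mol, both in electronic energy in the gas phase.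

And the two levels with the other basis set? For one of them, set against B3LYP-D3(BJ)/def2-SVP, ωB97M-V/def2-TZVP//B3LYP-D3(BJ)/def2-SVP raises the barrier, counted from the separated molecules, by 5.4 kcal/mol, both in electronic energy in the gas phase. For its neighbour, set against B3LYP-D3(BJ)/def2-SVP, ωB97X-D/def2-TZVP//B3LYP-D3(BJ)/def2-SVP raises the barrier, counted from the separated molecules, by 8.0 kcal/mol, both in electronic energy in the gas phase.

Which barriers stand behind these shifts? At the geometry's own level the computed result is a barrier in electronic energy above the separated molecules at B3LYP-D3(BJ)/def2-SVP in the gas phase that comes to 10.8 kcal/mol. The single point named next yields a barrier in electronic energy above the separated molecules at B3LYP/def2-SVP//B3LYP-D3(BJ)/def2-SVP in the gas phase that comes to 19.5 kcal/mol. After that comes a barrier in electronic energy above the separated molecules at ωB97M-V/def2-TZVP//B3LYP-D3(BJ)/def2-SVP in the gas phase that comes to 16.1 kcal/mol. The remaining level has a barrier in electronic energy above the separated molecules at ωB97X-D/def2-TZVP//B3LYP-D3(BJ)/def2-SVP in the gas phase that comes to 18.8 kcal/mol.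

What is the energy of the ring product against the two starting molecules? The geometry's own level finds a reaction energy of -44.1 kcal/mol in electronic energy between the separate, relaxed molecules of the two sides at B3LYP-D3(BJ)/def2-SVP in the gas phase. Its partner returns a reaction energy of -35.4 kcal/mol in electronic energy between the separate, relaxed molecules of the two sides at B3LYP/def2-SVP//B3LYP-D3(BJ)/def2-SVP in the gas phase. The third level has a reaction energy of -49.6 kcal/mol in electronic energy between the separate, relaxed molecules of the two sides at ωB97M-V/def2-TZVP//B3LYP-D3(BJ)/def2-SVP in the gas phase. The fourth arrives at a reaction energy of -44.3 kcal/mol in electronic energy between the separate, relaxed molecules of the two sides at ωB97X-D/def2-TZVP//B3LYP-D3(BJ)/def2-SVP in the gas phase.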